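At what point of its path does the saddle point of the step `COc1ccc(-[c:8]2[n:9][s:5][c:7](=O)[o:1]2)o1>>COc1ccc([C:8]#[N+:9][S-:5])o1.O=[C:7]=[O:1]` lie, and where does that place it among the steps of its class?

Two bonds have to break, C8-O1 and S5-C7, and the drawing makes no new bond between atoms that were apart. The reactant `COc1ccc(-[c:8]2[n:9][s:5][c:7](=O)[o:1]2)o1` holds a five-membered ring of one oxygen, one sulfur, one nitrogen and two carbons, and this ring carries a furan ring as its one substituent. Read round the ring by its labels, C8 is bonded to O1 and to N9, N9 to S5, S5 to C7, and C7 to O1. The products are `COc1ccc(C#[N+][S-])o1` and `O=C=O`. As drawn, from left to right, this step is a loss of carbon dioxide from a 1,3,4-oxathiazol-2-one to a nitrile sulfide.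

C7 is the carbonyl carbon of the ring: it bears an oxygen outside the ring through a double bond, and its two ring neighbours are S5 and O1. C8 is the ring carbon that bears the furan ring, and the link runs to the furan carbon next to the furan oxygen. The other furan carbon next to that oxygen bears a methoxy group. N9, S5 and O1 bear no substituent, and none of the five ring atoms bears a hydrogen. With C8-O1 and S5-C7 broken, C7 leaves the ring with O1 and the outer oxygen, and C7-O1 rises to a double bond. One molecule thus gives two. The other fragment keeps the chain that runs from the furan ring through C8 and N9 to S5, and the whole substituent on C8 passes unchanged into it. C8-N9 lies in the ring of the reactant and is drawn as a triple bond in the nitrile sulfide, where N9 carries a formal positive charge and S5 a formal negative charge.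

Energies are electronic, at B3LYP-D3(BJ)/def2-SVP in the gas phase, counted from the minimum at the reactant end of the path; how far a bond has come means the share made of its change in Wiberg bond order between the path's two ends. 32.3 kcal/mol is the barrier, +7.8 kcal/mol the reaction energy. At the saddle point C8-O1 measures 2.03 Å (bond order 0.27) and S5-C7 measures 2.10 Å (bond order 0.60). On the mean the two breaking bonds have come 58% of their way at the saddle point; the 237 steps of its class computed alike show a median of 62%, eight of ten between 61% and 63%: this step lies under the lower end of that span. Cut in two at their median reaction energy, +8.3 kcal/mol, these steps stand so: the less uphill half has its saddle points at a median of 62%, the other half at 62%: within a point of each other: in this class the two halves do not part; this step is of the less uphill half. Its class beside two others computed alike, in the order of their median reaction energies; each gives that median and the median of how far the bonds have come at the saddle points: 73 steps of the kind a 1,5-electrocyclisation of a C-vinyl nitrile ylide: -42.9 kcal/mol, 25%; 680 steps of the kind a 1,3-dipolar cycloaddition of a diazo compound to an alkene: -23.1 kcal/mol, 34%; this step's own class, 237 steps: +8.3 kcal/mol, 62%. Of every 100 steps of this step's class 100 have the bond in C8-O1's place further along at the saddle point, 0 the one in S5-C7's place, and in 0 the two are level or no call can be made; in this step C8-O1 is the further along. Within one point of the median of this step's class: there lie eight of ten or more of its steps, and so much a next step of the class has to allow for. With the geometries unchanged, a better level, ωB97M-V/def2-TZVP, gives this step a barrier of 38.7 kcal/mol and a reaction energy of +17.2 kcal/mol. At ωB97M-V/def2-TZVP the median reaction energy for this step's class would be about +17 kcal/mol in place of +8.3 kcal/mol. At ωB97M-V/def2-TZVP the median reaction energy for the 1,5-electrocyclisation of a C-vinyl nitrile ylide would be about -51 kcal/mol in place of -42.9 kcal/mol. At ωB97M-V/def2-TZVP the median reaction energy for the 1,3-dipolar cycloaddition of a diazo compound to an alkene would be about -31 kcal/mol in place of -23.1 kcal/mol.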